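`O=[C:6]=[CH:8]Br.FC(F)(F)[CH:7]=[O:2]`

Two bonds form, C8-C7 and C6-O2. C8-C6 drops to a single bond, and C7-O2 drops to a single bond. No bond breaks outright, and no atom leaves, so the product holds every atom of the two starting molecules. The whole change, with the labels on, is `O=[C:6]=[CH:8]Br.FC(F)(F)[CH:7]=[O:2]>>O=[C:6]1[C@H:8](Br)[C@H:7](C(F)(F)F)[O:2]1`.

One molecule is bromoketene, `O=C=CBr`, labelled `O=[C:6]=[CH:8]Br`. Its backbone is a short chain: the unlabelled oxygen is doubly bonded to C6, and C6 is doubly bonded to C8. C6 carries nothing else. C8 is the end carbon, and it carries the bromine and one hydrogen.

The other molecule is trifluoroacetaldehyde, `O=CC(F)(F)F`, labelled `FC(F)(F)[CH:7]=[O:2]`. C7 is its carbonyl carbon, doubly bonded to O2, and it carries one hydrogen and the trifluoromethyl group. O2 carries nothing else. Neither molecule has a ring, a stereocentre or a formal charge as drawn.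

The product is `O=C1O[C@@H](C(F)(F)F)[C@H]1Br`, labelled `O=[C:6]1[C@H:8](Br)[C@H:7](C(F)(F)F)[O:2]1`. It is drawn as a lactone with a four-membered ring of three carbons and one oxygen. Going round the ring: C6, C8, C7, O2, and back to C6. C6 is now the lactone carbonyl carbon, and the unlabelled oxygen stays on it as a double bond outside the ring. O2 is the ring oxygen, between C6 and C7. The bromine ends up on C8, next to the carbonyl carbon, and C8 keeps its hydrogen. The trifluoromethyl group ends up on C7, next to the ring oxygen, and C7 keeps its hydrogen as well. So the two substituents stand on neighbouring ring carbons, and C8 and C7 are both drawn as stereocentres in the product.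

A card of this reaction's class is counted over 31 reactions that we have computed ourselves, each with a path that joins its two ends; each is, as drawn, a [2+2] cycloaddition of a ketene with a carbonyl compound to a beta-lactone; all of them pair a monosubstituted ketene with an aliphatic aldehyde, come from parent structures in which the group on the ketene's end carbon and the group on the aldehyde's carbonyl carbon are varied, and have 9 to 12 non-hydrogen atoms in all. Energies are electronic energies at ωB97M-V/def2-TZVP//B3LYP-D3(BJ)/def2-SVP in the gas phase; a barrier counts from the separated molecules. The card's median barrier is 17.9 kcal/mol, and eight of ten of its barriers lie between 11.7 kcal/mol and 23.1 kcal/mol. As an estimate for a member left out, the median of the others has a mean absolute error of 3.3 kcal/mol; for 48% of the members it lies within two kcal/mol. The card's estimate for this reaction, made without it, comes to 17.9 kcal/mol. The calculation gives a barrier of 16.7 kcal/mol. Against the card's middle eight tenths this barrier lies inside the span. The estimate came out 1.2 kcal/mol too high, a miss smaller than the card's mean error of 3.3 kcal/mol. At the saddle point, for C8-C7 the card's middle eight tenths run from 2.10 Å to 2.45 Å, the card's estimate is 2.33 Å, the calculated length 2.06 Å; for C6-O2 the card's middle eight tenths run from 1.68 Å to 2.10 Å, the card's estimate is 1.81 Å, the calculated length 2.12 Å. The saddle point is early, judged by how far the bond changes have come.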